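`COc1ccc([C@H:6]2[CH:5]=[CH:10][CH2:11][CH:3]=[CH:7]2)cc1`

C6 of `COc1ccc([C@H:6]2[CH:5]=[CH:10][CH2:11][CH:3]=[CH:7]2)cc1` carries H6 and a para-methoxyphenyl group, and its ring neighbours are C5 and C7. Across the ring stands C11, which carries H11 and one further hydrogen, with C10 and C3 as its ring neighbours. The ring has six members and two double bonds, C5-C10 and C3-C7. Each of the carbons C5, C10, C3 and C7 carries one hydrogen. On the outer ring, the methoxy group stands para to the bond that leads to C6, and none of the bonds of that outer ring appears among the bonds that change. The whole step as drawn is `COc1ccc([C@H:6]2[CH:5]=[CH:10][CH2:11][CH:3]=[CH:7]2)cc1>>COc1ccc(-[c:6]2[cH:5][cH:10][cH:11][cH:3][cH:7]2)cc1.[H][H]`. As drawn, from left to right, this step is a loss of dihydrogen from a cyclohexa-1,4-diene to an arene.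

Two bonds to hydrogen break, H6-C6 and C11-H11. One new bond forms, H6-H11, and the two hydrogens leave as `[H][H]`, one from each of the two carbons across the ring. No carbon-carbon bond forms or breaks: the six ring carbons stay joined in the same sequence, and the link from C6 to the outer ring stands on both sides of the arrow. The bonds C6-C5, C6-C7, C10-C11 and C11-C3, drawn single in the diene, gain double-bond character. The bonds C5-C10 and C3-C7, drawn double in the diene, become ring bonds of equal standing with those four. The product `COc1ccc(-[c:6]2[cH:5][cH:10][cH:11][cH:3][cH:7]2)cc1` has a new benzene ring joined to the methoxyphenyl ring through C6, and C11 now bears a single hydrogen.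

On geometries from B3LYP-D3(BJ)/def2-SVP throughout: electronic energies in the gas phase, with barriers from the reactant at its lowest located minimum. This step's barrier reads 44.9 kcal/mol at B3LYP-D3(BJ)/def2-SVP and 48.3 kcal/mol at ωB97M-V/def2-TZVP, a move by +3.4 kcal/mol. That move has a median of +3.6 kcal/mol in its class (73 steps computed alike) and runs from +3.2 kcal/mol to +4.0 kcal/mol in eight of ten: this step lies inside that span. Add the class's median to a barrier at B3LYP-D3(BJ)/def2-SVP: in eight of ten or more of these steps the sum lay within 0.4 kcal/mol of the barrier at ωB97M-V/def2-TZVP; on a next step of the class allow for as much. For this step too the sum came within the allowance: 48.5 kcal/mol, 0.2 kcal/mol from its barrier at ωB97M-V/def2-TZVP.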